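`C1CC1[C:9]#[N+:3][O-:6].C[C:1]#[CH:4]>>C[c:1]1[c:9](C2CC2)[n:3][o:6][cH:4]1`

`C1CC1[C:9]#[N+:3][O-:6].CO[C:1]#[CH:4]>>CO[c:1]1[c:9](C2CC2)[n:3][o:6][cH:4]1`

The two reactions shown share their class: either one, taken from left to right as drawn, is a 1,3-dipolar cycloaddition of a nitrile oxide to an alkyne.

Both reactions share one left-hand partner, the nitrile oxide `[O-:6][N+:3]#[C:9]C1CC1`, in which a cyclopropyl ring is attached to C9, C9 is triple-bonded to N3, N3 bears a formal positive charge and O6 a formal negative charge. The other partner on the left-hand side is a terminal alkyne, `[CH:4]#[C:1]C` in the methyl member and `[CH:4]#[C:1]OC` in the methoxy member, with C1 triple-bonded to C4 and a hydrogen on C4. The right-hand side of each reaction is one neutral five-membered ring, `C[c:1]1[cH:4][o:6][n:3][c:9]1C1CC1` in the methyl member and `CO[c:1]1[cH:4][o:6][n:3][c:9]1C1CC1` in the methoxy member. Its ring atoms run C1, C9, N3, O6, C4. The right-hand side has two bonds that the left-hand side lacks, C9-C1 and O6-C4. No pair of atoms bonded on the left-hand side is separated on the right-hand side: C9-N3 and C1-C4, triple on the left-hand side, are double on the right-hand side, and the formal charges on N3 and O6 are gone. The one group that is changed is the substituent on C1: a methyl group in the methyl member, and a methoxy group, attached through its oxygen, in the methoxy member. On both sides it stands directly on C1, an atom whose bonds change: on the left-hand side an alkyne carbon that carries no hydrogen, on the right-hand side a ring carbon joined to C9 and C4.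

Two reaction energies within 1.0 kcal/mol of each other are too close to call; otherwise the more negative one is named as the lower; reactants and products keep the structures optimised at B3LYP-D3(BJ)/def2-SVP, where their harmonic frequencies are computed as well; the level B3LYP-D3(BJ)/def2-SVP and the gas phase are common to the four reaction energies; a reaction energy is, for both members, the difference between the separate, relaxed molecules of the two sides, left-hand side subtracted from right-hand side; zero-point correction means adding, for each molecule, the energy that its harmonic vibrations keep at absolute zero. In electronic energy the reaction energy of the methyl member is -79.6 kcal/mol and that of the methoxy member -85.1 kcal/mol: the methoxy member is lower in reaction energy by 5.5 kcal/mol. For the reaction energy in the zero-point-corrected energy the calculation returns -74.4 kcal/mol for the methyl member and -80.1 kcal/mol for the methoxy member: a difference of 5.7 kcal/mol, and the methoxy member lies lower. On paper, the methoxy member's reaction forwards and the methyl member's backwards add up to an exchange, whose energy is the methoxy member's reaction energy less the methyl member's. As the kind of energy changes, the methyl member's reaction energy shifts by +5.2 kcal/mol, the methoxy member's by +5.0 kcal/mol; the difference reads -5.5 kcal/mol in electronic energy and -5.7 kcal/mol in the zero-point-corrected energy and so changes by 0.2 kcal/mol. From 82 reactions of this class 101 pairs were formed and counted: one reaction energy shifts by 5.0 kcal/mol and a pair's difference by 0.2 kcal/mol (median sizes); in eight pairs out of ten the difference changes by 0.4 kcal/mol at most; of 61 pairs with a lower member in electronic energy, that member is still the lower in the zero-point-corrected energy in 58, the other one in none, and the call is too close in 3; this pair is part of that count. For a pair of the class that was not counted, take the difference as it stands in electronic energy and use that value in the zero-point-corrected energy: eight pairs out of ten stay within 0.4 kcal/mol; the lower member stays the lower in 58 of 61 pairs that can be ranked; the 0.2 kcal/mol of a difference compares with 5.0 kcal/mol for a reaction energy on its own: at least double; the accuracy of the harmonic treatment is not what these counts test. The rule, applied to this pair, misses by 0.2 kcal/mol, within the 0.4 kcal/mol allowed; and the methoxy member keeps the lower reaction energy from electronic energy to the zero-point-corrected energy.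

How often such an estimate holds was counted on some computed cases of the class; for further cases it may hold less often.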